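I start with what is drawn. One molecule is `N#CC[N:9]=[N+:5]=[N-:4]`. Three nitrogens in a row. N9 carries the cyanomethyl group, a methylene joined to a cyano group. The cyano group stands on no reacting atom; that methylene lies between it and N9. N5 is the middle nitrogen and bears the formal plus charge. N4 is the bare terminal nitrogen and bears the formal minus charge.

The other molecule is `C[C:2](CO)=[CH2:3]`. Its double bond runs between C2 and C3. C2 carries a methyl group and a hydroxymethyl group. C3 is a plain methylene end. So each molecule has one substituted end and one bare end, and I have two ways to pair them.

Now the fork. Whichever way the ends pair, the reacting atoms form a ring of five atoms at the transition state. I write down the first pairing. On the substituted carbon at terminal nitrogen path, N9-C3 forms and N4-C2 forms. The product is `C[C@:2]1(CO)[CH2:3][N:9](CC#N)[N:5]=[N:4]1`. Now the second pairing. On the substituted carbon at substituted nitrogen path, N9-C2 forms and N4-C3 forms. The product is `C[C@@:2]1(CO)[CH2:3][N:4]=[N:5][N:9]1CC#N`. In both paths C2-C3 drops to a single bond, and N9-N5 drops to a single bond. Each product keeps the methyl and hydroxymethyl groups on C2 and the cyanomethyl group on N9. In one product C2 is bonded to N4, and in the other it is bonded to N9. The atoms are the same. Only the pairing differs.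

Which pairing should come first in energy? The forecaster reasoned that the cyanomethyl group would pull electron density out of the azide and leave N4 as the electrophilic end. It thought that positive charge on the alkene during the approach would sit best on C2. The forecaster pictured N4 reaching for C3 with N9 closing onto C2 at a later moment. The opposite pairing was thought to fight the polarization of both molecules. Setting N9 and its arm against C2 should cost something, but the forecaster judged that electronics would outweigh that cost. The forecaster expected that the substituted carbon at substituted nitrogen path would have the lower barrier. It guessed a size for the gap as well.

For the energies, barriers are counted from the separated molecules; unless something else is named they are given in electronic energy, in the gas phase, at ωB97M-V/def2-TZVP//B3LYP-D3(BJ)/def2-SVP. The blind forecast that the substituted carbon at substituted nitrogen path would have the lower barrier holds: the barrier in electronic energy above the separated molecules at ωB97M-V/def2-TZVP//B3LYP-D3(BJ)/def2-SVP in the gas phase on the substituted carbon at substituted nitrogen path, 17.1 kcal/mol, is lower than that on the substituted carbon at terminal nitrogen path, 18.4 kcal/mol. On the size of the gap, the blind forecast of 2.5 kcal/mol for the gap by which the substituted carbon at substituted nitrogen path would lie below the other, both barriers taken in electronic energy above the separated molecules at ωB97M-V/def2-TZVP//B3LYP-D3(BJ)/def2-SVP in the gas phase, came out 1.2 kcal/mol too large, which counts as a hit.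

That gives me two heights. I want to see what stands at each saddle point, one path at a time. Bond orders are Wiberg bond orders in the IAO basis, at B3LYP-D3(BJ)/def2-SVP.

I take the substituted carbon at terminal nitrogen path. There N9 pairs with C3 and N4 pairs with C2. N9-C3 has covered 32% of the way to its product bond order at the transition state of the substituted carbon at terminal nitrogen path, and N4-C2 has covered 32% of the way to its product bond order. Carried through to its ring, this path shows a reaction energy on the substituted carbon at terminal nitrogen path of -36.6 kcal/mol in electronic energy between the separate, relaxed molecules of the two sides at ωB97M-V/def2-TZVP//B3LYP-D3(BJ)/def2-SVP in the gas phase.

Now the substituted carbon at substituted nitrogen path. Here N9 pairs with C2 and N4 pairs with C3. N9-C2 has covered 28% of the way to its product bond order at the transition state of the substituted carbon at substituted nitrogen path, and N4-C3 has covered 36% of the way to its product bond order. Carried through to its ring, this path shows a reaction energy on the substituted carbon at substituted nitrogen path of -35.6 kcal/mol in electronic energy between the separate, relaxed molecules of the two sides at ωB97M-V/def2-TZVP//B3LYP-D3(BJ)/def2-SVP in the gas phase.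

I commit on the two paths now. The substituted carbon at substituted nitrogen path is favoured over the substituted carbon at terminal nitrogen path, of the paths computed. Stated as a gap, the barrier in electronic energy above the separated molecules at ωB97M-V/def2-TZVP//B3LYP-D3(BJ)/def2-SVP in the gas phase of the substituted carbon at terminal nitrogen path lies 1.3 kcal/mol above that of the substituted carbon at substituted nitrogen path.

What sets the two transition states apart? I ask about progress of the forming bonds. The mean share of their change in bond order that the two forming bonds have made at the transition state of the substituted carbon at substituted nitrogen path, 32%, and that at the transition state of the substituted carbon at terminal nitrogen path, 32%, are about the same. Next I ask about synchronicity, and the synchronicity at the transition state of the substituted carbon at substituted nitrogen path, 0.88, is smaller than that at the transition state of the substituted carbon at terminal nitrogen path, 0.99. As for position along the path, the transition state is early in both paths. I end with a second pair of barriers, and the barrier in electronic energy above the separated molecules at B3LYP-D3(BJ)/def2-SVP in the gas phase on the substituted carbon at substituted nitrogen path, 9.8 kcal/mol, and that on the substituted carbon at terminal nitrogen path, 10.8 kcal/mol, are about the same.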